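Notes to self on `O=[c:6]1o[cH:1][c:2](O)[o:3]1>>O=[C:6]1O[CH:1]1[C:2](O)=[O:3]`. Start with what the drawing shows. The reactant `O=[c:6]1o[cH:1][c:2](O)[o:3]1` is a five-membered ring. C6 is the carbonyl carbon, held between two ring oxygens, one of them O3. C1 carries the only ring hydrogen and is bonded to the other ring oxygen and to C2. C2 bears the hydroxyl group and is bonded to O3. The product `[O:3]=[C:2](O)[CH:1]1O[C:6]1=O` is a three-membered ring made of C6, C1 and the ring oxygen that joined them all along; C6 keeps its carbonyl oxygen, and C2 now hangs outside on C1 as a carboxylic acid group.

Bookkeeping of bonds: C6-C1 forms. C6-O3 breaks. C2-O3 rises to a double bond. C2-C1 drops to a single bond. At the saddle point the reacting atoms C6, C1, C2 and O3 form a ring of four atoms. So C6 changes its partner from O3 to C1, while the other ring oxygen stays attached to C6 and C1 throughout.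

The saddle point and the minima on both sides were optimised at B3LYP-D3(BJ)/def2-SVP; the other levels are single points on those geometries. Questions to keep in mind: how high is the climb for this contraction? How much does the number move when the level is changed?

Convention for what comes next: unless something else is named, an energy here is an electronic energy at B3LYP-D3(BJ)/def2-SVP in the gas phase, and a barrier is counted from the minimum at the reactant end of the path.

Shifts come before the absolute values. Same basis set, with the plain variant of the level: set against B3LYP-D3(BJ)/def2-SVP, B3LYP/def2-SVP//B3LYP-D3(BJ)/def2-SVP moves the barrier, counted from the minimum at the reactant end of the path, by 0.1 kcal/mol, which counts as about the same, both in electronic energy in the gas phase. Then the change of both method and basis set: set against B3LYP-D3(BJ)/def2-SVP, ωB97M-V/def2-TZVP//B3LYP-D3(BJ)/def2-SVP moves the barrier, counted from the minimum at the reactant end of the path, by 0.6 kcal/mol, which counts as about the same, both in electronic energy in the gas phase.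

Now the barriers themselves, in the same order of levels. At the geometry's own level the calculation finds a 49.5 kcal/mol barrier in electronic energy above the minimum at the reactant end of the path at B3LYP-D3(BJ)/def2-SVP in the gas phase. The single points of the plain variant yield a 49.6 kcal/mol barrier in electronic energy above the minimum at the reactant end of the path at B3LYP/def2-SVP//B3LYP-D3(BJ)/def2-SVP in the gas phase. The remaining level comes out with a 48.9 kcal/mol barrier in electronic energy above the minimum at the reactant end of the path at ωB97M-V/def2-TZVP//B3LYP-D3(BJ)/def2-SVP in the gas phase.

Reaction energies get their own paragraph, same order again. From ring to ring the step has a 10.2 kcal/mol reaction energy in electronic energy between the minima at the two ends of the path at B3LYP-D3(BJ)/def2-SVP in the gas phase. Next comes a 10.0 kcal/mol reaction energy in electronic energy between the minima at the two ends of the path at B3LYP/def2-SVP//B3LYP-D3(BJ)/def2-SVP in the gas phase. The closing entry is a 9.6 kcal/mol reaction energy in electronic energy between the minima at the two ends of the path at ωB97M-V/def2-TZVP//B3LYP-D3(BJ)/def2-SVP in the gas phase.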